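`FC(F)(F)[C:5](=[CH2:6])[CH2:7][O:8][C:1]#[N:3]`

Each reactant carries a cyano group on O8, and O8 sits on the methylene carbon C7. C7 is joined to C5, and C5 is double-bonded to the terminal methylene C6. The two reactions as drawn are `FC(F)(F)[C:5](=[CH2:6])[CH2:7][O:8][C:1]#[N:3]>>FC(F)(F)[C:5]([CH2:6][N:3]=[C:1]=[O:8])=[CH2:7]` for the trifluoromethyl member and `COC(=O)O[C:5](=[CH2:6])[CH2:7][O:8][C:1]#[N:3]>>COC(=O)O[C:5]([CH2:6][N:3]=[C:1]=[O:8])=[CH2:7]` for the methoxycarbonyloxy member. The one change is the group on C5: trifluoromethyl in one, and in the other methoxycarbonyloxy, attached through its oxygen. In both, N3-C6 forms and O8-C7 breaks, and the reacting atoms form a ring of six atoms at the transition state. C5-C6 drops to a single bond and C7-C5 rises to a double bond, while C1-N3 drops from a triple to a double bond and C1-O8 rises to a double bond. C5 keeps the same three neighbours, so the varied group stands next to C6 and C7, the two carbons that change partners.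

The forecaster pictured the allyl fragment at the transition state as an incipient cation bridged by the cyanate nitrogen. It reasoned that the oxygen of the methoxycarbonyloxy group could donate a lone pair into the allyl system. It thought that this donation would stabilise positive character at C5 and loosen the carbon-oxygen bond at C7, but it was mistaken to place that character on C5, as an allyl cation carries its charge on the end carbons, here C6 and C7. The forecaster judged the trifluoromethyl group purely withdrawing. It expected that group to make the breaking of the carbon-oxygen bond less favourable. The forecaster concluded that the methoxycarbonyloxy member would have the lower barrier. It reasoned that the central position of the group would attenuate the gap.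

The barriers come next. Barriers are counted from the reactant at its lowest located minimum; unless something else is named they are given in electronic energy, in the gas phase, at ωB97M-V/def2-TZVP//B3LYP-D3(BJ)/def2-SVP. The blind forecast that the methoxycarbonyloxy member would have the lower barrier does not hold: the barrier in electronic energy above the reactant at its lowest located minimum at ωB97M-V/def2-TZVP//B3LYP-D3(BJ)/def2-SVP in the gas phase for the methoxycarbonyloxy member, 22.0 kcal/mol, is higher than that for the trifluoromethyl member, 19.4 kcal/mol. As for the size of the separation, the blind forecast of 2.5 kcal/mol for the gap by which the methoxycarbonyloxy member would lie below the other, both barriers taken in electronic energy above the reactant at its lowest located minimum at ωB97M-V/def2-TZVP//B3LYP-D3(BJ)/def2-SVP in the gas phase, came out 5.1 kcal/mol too large. In the calculation, the barrier in electronic energy above the reactant at its lowest located minimum at ωB97M-V/def2-TZVP//B3LYP-D3(BJ)/def2-SVP in the gas phase of the trifluoromethyl member lies 2.6 kcal/mol below that of the methoxycarbonyloxy member.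

Attention now moves to the two transition states. Bond orders are Wiberg bond orders in the IAO basis and charges are IAO charges, at B3LYP-D3(BJ)/def2-SVP. The varied group stands next to C7, and the bond to ask about at that carbon is O8-C7; its counterpart at C6 is N3-C6. At the transition state of the trifluoromethyl member, O8-C7 is further along than N3-C6, and at the transition state of the methoxycarbonyloxy member, O8-C7 is further along than N3-C6. How evenly the two bonds change is the next question, and the optimised structures show a synchronicity of 0.57 at the transition state of the trifluoromethyl member and a synchronicity of 0.52 at the transition state of the methoxycarbonyloxy member. The two members are about the same in the mean share of their change in bond order that the two forming and breaking bonds have made, the charge on N3 and the charge on O8, all at the transition state. Along the path, the transition state is early in both members.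

Turning to the two carbons that change partners, the charge on C7 at the transition state of the trifluoromethyl member, -0.10 e, is more positive than that at the transition state of the methoxycarbonyloxy member, -0.13 e, and the charge on C6 at the transition state of the trifluoromethyl member, -0.14 e, is more positive than that at the transition state of the methoxycarbonyloxy member, -0.17 e. At the far end of the step, the reaction energy in electronic energy between the reactant and the product, each at its lowest located minimum at ωB97M-V/def2-TZVP//B3LYP-D3(BJ)/def2-SVP in the gas phase for the methoxycarbonyloxy member, -27.6 kcal/mol, and that for the trifluoromethyl member, -28.3 kcal/mol, are about the same. Another comparison comes from the energies of the geometry optimisation itself: the barrier in electronic energy above the reactant at its lowest located minimum at B3LYP-D3(BJ)/def2-SVP in the gas phase for the methoxycarbonyloxy member, 18.9 kcal/mol, is higher than that for the trifluoromethyl member, 16.2 kcal/mol.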